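`CC(C)[C:3]#[N+:6][O-:1].C/[CH:7]=[CH:2]/C(F)(F)F`

Today's case turns on a ring of five atoms, so start there: O1, N6, C3, C2 and C7. Three of them come from the nitrile oxide `CC(C)[C:3]#[N+:6][O-:1]`, where C3 carries the isopropyl group, N6 bears the formal positive charge and O1 the negative one. The other two come from the alkene `C/[CH:7]=[CH:2]/C(F)(F)F`, where C2 carries the trifluoromethyl group and C7 a methyl group. The product is `CC(C)[C:3]1=[N:6][O:1][C@H:7](C)[C@H:2]1C(F)(F)F`, and you can read the same five atoms around its ring.

Which bonds have to change? Compare the drawings. The bond C3-C2 forms, and the bond O1-C7 forms; these two close the ring. Inside the nitrile oxide, C3-N6 is drawn triple at the start and double in the product. Inside the alkene, C2-C7 drops to a single bond. Note also which end meets which: the carbon with the trifluoromethyl group joins C3, and the carbon with the methyl group joins O1.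

That leaves you with things the drawings cannot tell. How high is the climb? Where on the path does the top lie? How long are the two new bonds at a given point, and how much bonding do they carry there?

Two conventions, then we walk. For energies, the level is B3LYP-D3(BJ)/def2-SVP in the gas phase and the energies are given in electronic energy, unless something else is named; a barrier is counted from the complex of the two partners. For bonding, bond orders are Wiberg bond orders in the IAO basis.

Now set off from the reactant end and keep your eyes on the two gaps between the partners, from C3 across to C2 and from O1 across to C7. What do they look like on the way up? In the calculation, 25% into the stretch of the path in which the bonds change, the electronic energy at B3LYP-D3(BJ)/def2-SVP in the gas phase stands at 14.0 kcal/mol above the complex of the two partners; C3-C2 is 2.40 Å long (bond order 0.15), O1-C7 is 2.35 Å long (0.15).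

Where is the top? As computed, the transition state comes at 38% of the stretch of the path in which the bonds change. And how does that count? Here judged by how far the bond changes have come, the transition state is early. At that summit the path shows a barrier in electronic energy above the complex of the two partners at B3LYP-D3(BJ)/def2-SVP in the gas phase that comes to 15.5 kcal/mol. Does a second method on the same geometries give the same height? You get a barrier in electronic energy above the complex of the two partners at ωB97M-V/def2-TZVP//B3LYP-D3(BJ)/def2-SVP in the gas phase that comes to 18.1 kcal/mol.

Is there a resting place on the far side, some intermediate with one bond made and the other open? On this, the path runs in one stage. You can also mark each new bond on its own scale: C3-C2 is half changed at 52% of the stretch of the path in which the bonds change, and O1-C7 is half changed at 56% of that stretch.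

Finally, go on toward the product end and look once again at the same two contacts, which by now are edges of the ring. Ask what lengths and bond orders they have, and where the energy stands against the starting complex. Close to the end of the walk, 96% into the stretch of the path in which the bonds change, the electronic energy at B3LYP-D3(BJ)/def2-SVP in the gas phase stands at 23.3 kcal/mol below the complex of the two partners; C3-C2 is 1.63 Å long (bond order 0.92), O1-C7 is 1.59 Å long (0.84).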